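Read from the drawing `C[Si](C)(C)O[C:9]1=[CH:2][C@@H:4](C)[N:7]=[N:3][CH2:6]1>>C[Si](C)(C)O[C:9](/[CH:2]=[CH:4]/C)=[CH2:6].[N:3]#[N:7]`, C4 carries a methyl group and one hydrogen, whereas C6 is a methylene carbon. C9, the neighbour of C6, carries the trimethylsilyloxy group and is joined to C2 by a double bond, and C2 is the neighbour of C4. The reactant is a six-membered ring with two adjacent nitrogen atoms joined by a double bond.

The step drawn here, read from left to right, is a retro-Diels-Alder loss of dinitrogen from a 3,6-dihydropyridazine to a diene.

Two bonds have to break: C4-N7 breaks and C6-N3 breaks, and the two nitrogen atoms leave as one molecule. The drawing also asks for a rearrangement of the remaining bonds: N3-N7 rises to a triple bond, C4-C2 rises to a double bond, C9-C6 rises to a double bond, and C2-C9 drops to a single bond. Charges are IAO charges and bond orders are Wiberg bond orders in the IAO basis, at B3LYP-D3(BJ)/def2-SVP.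

The two breaking bonds differ at their carbon ends, with a methyl-bearing carbon on one side and a methylene carbon on the other. Do they part to the same extent? How far have the other bonds come by the saddle point, and where does it lie between reactant and product?

The two bonds begin with a C4-N7 distance of 1.51 Å at the reactant end of the path and a C6-N3 distance of 1.51 Å. The saddle point, a structure with a single imaginary frequency of 528i cm-1, has 1.80 Å for C4-N7 and 1.84 Å for C6-N3 at the transition state. The bond order of C4-N7 at the transition state, 0.59, and that of C6-N3, 0.60, are about the same. On the scale of the whole change, the two breaking bonds have made 37% of their change in bond order on average at the transition state, and C6-N3 and C4-N7 are about equally far along at the transition state.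

In the carbon framework, the optimised structure has a bond order of 1.25 for C4-C2 at the transition state, a bond order of 1.23 for C9-C6 and a bond order of 1.51 for C2-C9. The departing nitrogen unit has a bond order of 2.33 for N3-N7.

Does the difference between the two carbon ends appear in the charge they carry? The starting ring has -0.03 e on C4 at the reactant end of the path and -0.21 e on C6. The saddle point has -0.04 e on C4 at the transition state and -0.26 e on C6.

Does one bond run ahead of the other at any point? Along the path C6-N3 and C4-N7 change together, with a synchronicity of 0.99 at the transition state. The path runs in one stage. This is an early transition state.

How high is the saddle point, and where does the step end? Unless something else is named, an energy here is an electronic energy at B3LYP-D3(BJ)/def2-TZVP on geometries from B3LYP-D3(BJ)/def2-SVP in the gas phase and a barrier is counted from the reactant at its lowest located minimum. The climb to the saddle point comes out as an 8.6 kcal/mol barrier in electronic energy above the reactant at its lowest located minimum at B3LYP-D3(BJ)/def2-TZVP//B3LYP-D3(BJ)/def2-SVP in the gas phase. Beyond it comes a reaction energy of -39.6 kcal/mol in electronic energy between the separate, relaxed molecules of the two sides at B3LYP-D3(BJ)/def2-TZVP//B3LYP-D3(BJ)/def2-SVP in the gas phase.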